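What sits on the atoms that react? In `[O:8]=[C:7]1[CH:1]=[C:4](c2ccc(C(F)F)cc2)[O:5][C:10]1=[O:3]` the five-membered ring is built from C4, C1, C7, C10 and O5. C4 carries the aryl ring and is joined by a double bond to C1, which bears one hydrogen. C7 and C10 stand side by side, each with an exocyclic carbonyl oxygen: O8 on C7, O3 on C10. The ring oxygen O5 links C10 back to C4. All five members have this same ring with these same labels.

Which bonds have to change? The reaction, drawn here for the difluoromethyl member, is `FC(F)c1ccc([C:4]2=[CH:1][C:7](=[O:8])[C:10](=[O:3])[O:5]2)cc1>>FC(F)c1ccc([C:4]([CH:1]=[C:7]=[O:8])=[O:5])cc1.[C-:10]#[O+:3]`. Two bonds break, O5-C10 and C10-C7, and C10 leaves with O3 as carbon monoxide, `[C-]#[O+]`. The product `[O:8]=[C:7]=[CH:1][C:4](=[O:5])c1ccc(C(F)F)cc1` is an open chain. In it O5-C4 rises to a double bond, C1-C4 drops to a single bond and C7-C1 rises to a double bond, and in the carbon monoxide C10-O3 rises to a triple bond. C4 now carries the aryl ring and O5 as a carbonyl oxygen, while C1 and C7 make up the ketene unit that ends in O8.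

What differs from member to member? The five differ in one place, the para position of the aryl ring on C4. The atoms C1, C7, C10 and O5 bear the same groups throughout. In three members the group stands directly on that aryl ring: `[O:8]=[C:7]1[CH:1]=[C:4](c2ccc(C(F)F)cc2)[O:5][C:10]1=[O:3]` carries difluoromethyl, `O=Cc1ccc([C:4]2=[CH:1][C:7](=[O:8])[C:10](=[O:3])[O:5]2)cc1` carries formyl and `CCc1ccc([C:4]2=[CH:1][C:7](=[O:8])[C:10](=[O:3])[O:5]2)cc1` carries ethyl. In the other two the para position bears a second benzene ring with a para group of its own: a cyano group in `N#Cc1ccc(-c2ccc([C:4]3=[CH:1][C:7](=[O:8])[C:10](=[O:3])[O:5]3)cc2)cc1` and a bromine in `[O:8]=[C:7]1[CH:1]=[C:4](c2ccc(-c3ccc(Br)cc3)cc2)[O:5][C:10]1=[O:3]`. The drawn structures therefore fall into two groups. One holds the three members with the group on the ring bonded to C4. The other holds the 4-cyanophenyl member and the 4-bromophenyl member, with the group on the ring beyond it.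

What would the structures lead one to expect for the barriers? One would expect the barriers to differ only through the way each group acts on the electronic character of the transition state. The forecaster pictured C4 and O5 with partial positive character at that point. It reasoned that the aryl ring could relieve this charge by donating electron density into C4. The forecaster argued that donating groups would lower the barrier and that withdrawing groups would raise it. The forecaster expected that the ethyl group would act as a mild donor and give the lowest barrier. It thought that the second ring of the two remaining aryl members should extend the conjugation and help with the developing charge. The forecaster judged that a remote bromine would withdraw weakly and that a remote cyano group would withdraw somewhat more. That should place the 4-bromophenyl member below the 4-cyanophenyl member. The forecaster reasoned that the difluoromethyl group would push the barrier up further. The forecaster expected that the formyl group would oppose the charge development most and give the highest barrier.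

How high are the barriers in the calculation? What follows is electronic energy at ωB97M-V/def2-TZVP on geometries from B3LYP-D3(BJ)/def2-SVP in the gas phase wherever nothing else is named, with each barrier counted from the reactant at its lowest located minimum. The blind forecast that the barriers would rise in the order the ethyl member, the 4-bromophenyl member, the 4-cyanophenyl member, the difluoromethyl member and the formyl member stays open: the calculation does not settle it: in rising order of the barrier in electronic energy above the reactant at its lowest located minimum at ωB97M-V/def2-TZVP//B3LYP-D3(BJ)/def2-SVP in the gas phase: the formyl member, 27.7 kcal/mol, and the 4-cyanophenyl member, 27.8 kcal/mol, and the difluoromethyl member, 27.8 kcal/mol, and the 4-bromophenyl member, 28.1 kcal/mol, and the ethyl member, 28.5 kcal/mol, about the same. For the whole series the calculation has a range of 0.8 kcal/mol between the lowest and the highest value of the barrier in electronic energy above the reactant at its lowest located minimum at ωB97M-V/def2-TZVP//B3LYP-D3(BJ)/def2-SVP in the gas phase in the series. Beside it stands a range of 0.7 kcal/mol between the lowest and the highest value of the barrier in electronic energy above the reactant at its lowest located minimum at B3LYP-D3(BJ)/def2-SVP in the gas phase in the series.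

How far apart in energy do the two sides of each reaction lie? Here the calculation has a reaction energy for the difluoromethyl member of 13.9 kcal/mol in electronic energy between the separate, relaxed molecules of the two sides at ωB97M-V/def2-TZVP//B3LYP-D3(BJ)/def2-SVP in the gas phase. Beside it stands a reaction energy for the 4-cyanophenyl member of 14.0 kcal/mol in electronic energy between the separate, relaxed molecules of the two sides at ωB97M-V/def2-TZVP//B3LYP-D3(BJ)/def2-SVP in the gas phase. Next comes a reaction energy for the 4-bromophenyl member of 14.3 kcal/mol in electronic energy between the separate, relaxed molecules of the two sides at ωB97M-V/def2-TZVP//B3LYP-D3(BJ)/def2-SVP in the gas phase. The list goes on with a reaction energy for the formyl member of 13.7 kcal/mol in electronic energy between the separate, relaxed molecules of the two sides at ωB97M-V/def2-TZVP//B3LYP-D3(BJ)/def2-SVP in the gas phase. Then there is a reaction energy for the ethyl member of 14.8 kcal/mol in electronic energy between the separate, relaxed molecules of the two sides at ωB97M-V/def2-TZVP//B3LYP-D3(BJ)/def2-SVP in the gas phase.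

What does the saddle point itself look like? For this question, by bond order is meant the Wiberg bond order in the IAO basis, by charge the IAO charge, at B3LYP-D3(BJ)/def2-SVP. The transition state is late in all five members.

How far has each breaking bond come there? O5-C10 stands at 76% of its change in bond order at the transition state of the difluoromethyl member, and C10-C7 stands at 59% of its change in bond order. Among the members with a second ring, C10-C7 stands at 59% of its change in bond order at the transition state of the 4-cyanophenyl member, and C10-C7 stands at 60% of its change in bond order at the transition state of the 4-bromophenyl member. Of the two members left, C10-C7 stands at 58% of its change in bond order at the transition state of the formyl member, and C10-C7 stands at 60% of its change in bond order at the transition state of the ethyl member. O5-C10 is further along than C10-C7 at the transition state of the 4-cyanophenyl member. In the same way, at the transition state of the ethyl member, O5-C10 is further along than C10-C7.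

Where does the charge stand on the carbons that part company? The carbon that leaves appears as C10 with a charge of 0.27 e at the transition state of the difluoromethyl member, C10 with a charge of 0.27 e at the transition state of the 4-cyanophenyl member and C10 with a charge of 0.27 e at the transition state of the 4-bromophenyl member. The other two members have C10 with a charge of 0.28 e at the transition state of the formyl member and C10 with a charge of 0.27 e at the transition state of the ethyl member. Its ring neighbour appears as C7 with a charge of 0.43 e at the transition state of the formyl member and as C7 with a charge of 0.43 e at the transition state of the ethyl member.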